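`O=C(O)c1ccc[c:3](-[c:5]2cnc[cH:1][c:4]2-[c:2]2[cH:7]c(Cl)cc[c:8]2OCc2ccccc2)c1`
`C[c:11]1c[cH:18][c:15](-[c:20]2[c:9]([O:19]Cc3ccccc3)ccc(C(F)(F)F)[cH:10]2)[n:14]1-[c:13]1c(F)ccc(C(=O)O)[cH:16]1`

We start at the bond that turns: C4-C2 in compound P, `O=C(O)c1ccc[c:3](-[c:5]2cnc[cH:1][c:4]2-[c:2]2[cH:7]c(Cl)cc[c:8]2OCc2ccccc2)c1`, and C20-C15 in compound Q, `C[c:11]1c[cH:18][c:15](-[c:20]2[c:9]([O:19]Cc3ccccc3)ccc(C(F)(F)F)[cH:10]2)[n:14]1-[c:13]1c(F)ccc(C(=O)O)[cH:16]1`. The step, each time, is the passage of two joined aromatic rings through one plane. On the board the two axes look like cousins. Each leaves a benzene ring that carries a benzyloxy group, and each arrives at a ring containing nitrogen, which in turn holds a benzoic acid ring. The difference sits at that arrival point: C4 belongs to a six-membered pyridine ring, while C15 belongs to a five-membered pyrrole ring, whose ring nitrogen is N14. Farther out, a chlorine decorates the benzene ring of compound P, and a trifluoromethyl group takes that role in compound Q, whose acid ring also carries fluorine. The coordinates and energies were obtained with OrbMol v2, which is a neural network potential.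

We take compound P first and walk round the axis, listing neighbours. Of the four atoms beside the axis of compound P, C1 bears a hydrogen, C5 bears an aryl ring, C7 bears a hydrogen and C8 bears an ether oxygen. Which edges meet as the rings swing through the plane? Going through the plane brings C5 of compound P past C7 and C1 past C8. The scale is gas-phase electronic energy, from the first minimum. We write down a barrier of 12.3 kcal/mol for compound P. One starting conformer of each molecule was followed. The twist about C4-C2 of compound P is about 85° in the starting form, 0° at the top of the barrier and about 60° in the final form. Where C5 of compound P passes C7, the nearest approach is C3···H7 at 2.12 Å. We keep an eye on the acid ring. C3-C5 of compound P turns as well on the way. The end minus the start of compound P is 0.8 kcal/mol, too little to call one the lower.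

Now we move to the five-membered case and list neighbours the same way. Next to the axis of compound Q, N14 bears an aryl ring, C18 bears a hydrogen, C9 bears an ether oxygen and C10 bears a hydrogen. At the top of the barrier C9 of compound Q faces C18 and C10 faces N14. At the top of the barrier the dihedral angle C9-C20-C15-N14 of compound Q comes to 180°. At the top of the barrier the angle between the two ring planes of compound Q comes to 0°; it is about 50° in the starting form and about 45° in the final form. We put two contacts on the board. On the edge where C9 of compound Q faces C18, the closest contact at the top of the barrier is O19···H18 at 2.15 Å. Where C10 of compound Q passes N14, H10···C13 closes to 2.20 Å at the top of the barrier. C20-C15 of compound Q moves from 1.47 Å through 1.48 Å at the top of the barrier to 1.47 Å. The angle C10-C20-C15 of compound Q reads 123° at the top of the barrier, against 120° in the starting form and 121° in the final form. A turn about N14-C13 of compound Q comes with the motion. The ledger opens with a climb of 6.8 kcal/mol to the saddle point for compound Q. The end of compound Q lies 2.0 kcal/mol above the start. The ledger closes on a return barrier of compound Q of 4.8 kcal/mol. The potential mimics ωB97M-V/def2-TZVPD.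

We now set the two side by side. Which molecule pays the bigger toll at the top? Compound Q passes over a barrier 5.5 kcal/mol lower than that of compound P. We look back at the rings and substituents listed at the start. These are different molecules, so a gap in barrier need not come from the axis alone. Our tally stops here, with what the calculation covers. Each molecule has a single located saddle point here, and more may exist.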